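Look at the bonds you have to make and break in `N#CCC/[C:9]([CH2:6]CC#N)=[O+:3]/[O-:7]>>N#CCC/[C:9](=[CH:6]/CC#N)[O:3][OH:7]`: H6-O7 has to form, and H6-C6 has to break. As drawn, from left to right, this step is a 1,4-shift of a hydrogen from the syn alkyl group of a carbonyl oxide to its end oxygen. What is the molecule on the left, as drawn? C9 is double-bonded to O3, O3 carries the formal positive charge, and O7, bonded to O3 alone, carries the formal negative charge. What sits on C9? You find two chains there, each ending in a cyano group: one is an unlabelled cyanoethyl group, and the other starts at C6. C6 is a methylene carbon, bearing H6, another hydrogen and a cyanomethyl group. And the molecule on the right? It is an alkenyl hydroperoxide with no formal charges. H6 passes from C6 to O7, and O7 is now a hydroxyl oxygen bonded to O3. C6-C9 rises to a double bond, and C9-O3 drops to a single bond. On the product side, C6 bears one hydrogen and the cyanomethyl group, while C9 bears O3 and the cyanoethyl group. Each reaction energy is taken between the reactant and the product, each at its lowest located minimum; both levels are run on one set of geometries, from B3LYP-D3(BJ)/def2-SVP; electronic energies in the gas phase are used throughout. At M06-2X/def2-TZVP this step's reaction energy is -22.2 kcal/mol; at ωB97M-V/def2-TZVP it is -20.8 kcal/mol: the reaction energy shifts by +1.4 kcal/mol. Among the 62 steps counted for this class, the median shift is +1.7 kcal/mol, with eight of ten between +1.3 kcal/mol and +2.2 kcal/mol; this step is among those counted and lies inside that span. As to a further step of the class, the class's rule gives that step's reaction energy at ωB97M-V/def2-TZVP as the one at M06-2X/def2-TZVP plus 1.7 kcal/mol, give or take 0.5 kcal/mol, that span's farthest reach from its median; what the margin covers is the shift's spread among the counted steps, not the error of either level. This step by the rule: -22.2 kcal/mol plus 1.7 kcal/mol comes to -20.5 kcal/mol, where ωB97M-V/def2-TZVP gives -20.8 kcal/mol; the difference, 0.3 kcal/mol, is inside the margin.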